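The forecaster could see the structures, the bonds that change, the level and the medium. It could see no number of the calculation.

What stood before it was this step: `C[S@@+:7]([CH2-:2])[CH2:1][CH:8](c1ccoc1)c1ccoc1>>C[S:7][CH3:2].c1cc([C:8](c2ccoc2)=[CH2:1])co1`. The step drawn here, read from left to right, is an alpha',beta elimination of a free sulfonium ylide over five centres, the ylide carbon taking the beta hydrogen, giving an alkene and a sulfide.

What do the drawn structures offer? S7 bears a formal positive charge and holds a methyl group, C2 and C1. C2 bears a formal negative charge. C1 is joined to C8, which carries H8 and two furyl rings. As drawn, H8-C2 forms, H8-C8 and C1-S7 break, and C8-C1 rises to a double bond. A neutral sulfide and an alkene leave as separate molecules.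

What did the forecaster make of this? The forecaster reasoned that C2 would act as a strong internal base toward H8. It argued that the two furyl rings should ease the loss of that proton. The forecaster judged that C1-S7 rupture should cost little once C2 had been neutralised. It reasoned that the step should run strongly downhill because a zwitterion would give two closed-shell neutral molecules. The forecaster concluded that the transition state should be early, and it guessed a figure for the barrier on these structural grounds alone. The forecaster expected H8-C8 to be stretched at the transition state and C1-S7 to be lengthened yet unbroken.

How high is the climb? The level is ωB97M-V/def2-TZVP//B3LYP-D3(BJ)/def2-SVP in the gas phase and the energies are given in electronic energy, unless something else is named; a barrier is counted from the reactant at its lowest located minimum. The calculation gives a barrier of 14.0 kcal/mol in electronic energy above the reactant at its lowest located minimum at ωB97M-V/def2-TZVP//B3LYP-D3(BJ)/def2-SVP in the gas phase. The blind forecast of 14.0 kcal/mol for the barrier in electronic energy above the reactant at its lowest located minimum at ωB97M-V/def2-TZVP//B3LYP-D3(BJ)/def2-SVP in the gas phase came out exactly right, which counts as a hit. For the step as a whole it has a -33.7 kcal/mol reaction energy in electronic energy between the separate, relaxed molecules of the two sides at ωB97M-V/def2-TZVP//B3LYP-D3(BJ)/def2-SVP in the gas phase.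

Is there a saddle point for one motion? The optimised structure has a single imaginary frequency of 449i cm-1. H8-C2 makes up 68% of the stretching of the three forming and breaking bonds in the imaginary mode, and H8-C8 makes up 26% of the stretching of the three forming and breaking bonds in the imaginary mode. C1-S7 makes up 6% of the stretching of the three forming and breaking bonds in the imaginary mode.

What happens to the bond that gives up H8? The path runs from H8-C8 at 1.11 Å at the reactant end of the path to H8-C8 at 1.23 Å at the transition state. The forecast of 1.32 Å for H8-C8 came out 0.09 Å too long, which counts as a hit.

And the bond to sulfur? Here the path runs from C1-S7 at 1.92 Å at the reactant end of the path to C1-S7 at 2.21 Å at the transition state. The forecast of 2.15 Å for C1-S7 came out 0.06 Å too short, which counts as a hit.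

Where does H8 stand relative to its new partner? The computed path has H8-C2 at 1.67 Å and ends with H8-C2 at 1.10 Å at the product end of the path. H8-C2 at the transition state, 1.67 Å, is longer than H8-C8, 1.23 Å.

What do the electrons say at this point? The bond orders are of Wiberg's kind, in the IAO basis and the charges are IAO charges, at B3LYP-D3(BJ)/def2-SVP. The saddle point carries a bond order of 0.29 for H8-C2 at the transition state, a bond order of 0.63 for H8-C8 and a bond order of 0.52 for C1-S7. In the same structure the calculation has a bond order of 1.17 for C8-C1.

What of the two atoms with formal charges? The calculation sets a charge of 0.72 e on S7 at the reactant end of the path beside a charge of 0.53 e on S7 at the transition state. For the ylide carbon it sets a charge of -0.81 e on C2 at the reactant end of the path beside a charge of -0.66 e on C2 at the transition state.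

How far has each bond come at the saddle point? H8-C2 has made 28% of its change in bond order, while H8-C8 has made 30% of its change in bond order. C1-S7 has made 30% of its change in bond order, and on average the three forming and breaking bonds stand at 30% of their change in bond order. The computed structure also has a synchronicity of 0.98 at the transition state. On the position of the saddle point along the path, the blind forecast that the transition state would be early holds: the transition state is early.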